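Student: How close can one get to the transition state of this fragmentation from the drawn structures alone, and where does such an estimate drift?

Tutor: Let us start with what the forecaster could see. It had the reactant `[H]/N=[C:9](\[N:1]=[N:8]\[H])[C:5](C)=[NH:2]`, the two products `C[C:5]#[N:2]` and `N=[C:9]=[N:1][NH2:8]`, and the list of bonds that change. It saw nothing computed: no energy, no distance, no bond order. From the drawing anyone can follow the event. H2 sits on the imine nitrogen N2. The new bond N8-H2 forms, N2-H2 breaks, and C9-C5 breaks, which splits the molecule into two fragments. The atoms H2, N2, C5, C9, N1 and N8 make up a ring of six atoms at the transition state.

Now the reasoning. The forecaster pictured a hydrogen shift and a carbon-carbon cleavage that would go on within one cyclic array. It reasoned that a hydrogen passing between two nitrogen atoms of like basicity should move cheaply, so that the barrier should lie below that of an all-carbon analogue, though it was probably mistaken to treat these two as alike, since an imine nitrogen such as N2 is normally much more basic than a diazene nitrogen such as N8. The forecaster judged both products to be comfortable molecules, and it expected the step to release energy or to cost next to nothing. The forecaster inferred that the transition state would then lie not too far along the coordinate. For the geometry it expected the carbon-carbon bond to be stretched a good deal at the saddle point, and it expected the hydrogen to hang between the two nitrogen atoms with the new bond still long. The forecaster reasoned that both events would be partly done and neither complete, so it guessed a central transition state.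

Then the calculation, beginning with the geometry. At the start the molecule has a C9-C5 distance of 1.51 Å at the reactant end of the path and an N2-H2 distance of 1.03 Å. The optimised saddle point has an N8-H2 distance of 1.10 Å at the transition state, against an N8-H2 distance of 1.03 Å at the product end of the path. On this distance, the blind forecast of 1.35 Å for N8-H2 at the transition state came out 0.25 Å too long. The bond that H2 leaves shows an N2-H2 distance of 1.53 Å. The next bond to look at is the one between the two carbon atoms, for which the saddle point has a C9-C5 distance of 1.79 Å. The forecast of 2.05 Å for C9-C5 came out 0.26 Å too long.

Distances are one way of asking how far each bond has come; bond orders are another. A word on definitions: the bond orders are of Wiberg's kind, in the IAO basis and the charges are IAO charges, at B3LYP-D3(BJ)/def2-SVP. In these terms, N8-H2 stands at 77% of its change in bond order at the transition state, and N2-H2 stands at 77% of its change in bond order. For the carbon-carbon bond, C9-C5 stands at 42% of its change in bond order. Comparing the two breaking bonds, the bond order of N2-H2 at the transition state, 0.23, is smaller than that of C9-C5, 0.57. The motion along the path has the same ordering: along the path N2-H2 changes before C9-C5, and along the path C9-C5 lags behind N8-H2. All the same, the path has a single stage, and the analysis assigns a synchronicity of 0.82 at the transition state. The vibration that carries the molecule over the top has a single imaginary frequency of 464i cm-1. Within it, N2-H2 makes up 52% of the stretching of the three forming and breaking bonds in the imaginary mode, while C9-C5 makes up 37% of the stretching of the three forming and breaking bonds in the imaginary mode. The overall measure is that on average the three forming and breaking bonds stand at 65% of their change in bond order at the transition state. As to where the saddle point lies on the way, the blind forecast that the transition state would be central does not hold: the transition state is late.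

What remains is the energy, and here a convention is needed: what follows is electronic energy at ωB97M-V/def2-TZVP on geometries from B3LYP-D3(BJ)/def2-SVP in the gas phase wherever nothing else is named, with each barrier counted from the minimum at the reactant end of the path. Between the two ends the computation yields a -4.8 kcal/mol reaction energy in electronic energy between the minima at the two ends of the path at ωB97M-V/def2-TZVP//B3LYP-D3(BJ)/def2-SVP in the gas phase. The climb to the saddle point is a barrier in electronic energy above the minimum at the reactant end of the path at ωB97M-V/def2-TZVP//B3LYP-D3(BJ)/def2-SVP in the gas phase that comes to 35.6 kcal/mol. Regarding that height, the blind forecast of 30.0 kcal/mol for the barrier in electronic energy above the minimum at the reactant end of the path at ωB97M-V/def2-TZVP//B3LYP-D3(BJ)/def2-SVP in the gas phase came out 5.6 kcal/mol too low.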